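`C[C:3]1(C#N)[CH2:7][CH2:2][CH2:8]1`

Start with the drawing, where C3 bears a methyl group and a cyano group, and C7, C2 and C8 are methylene carbons: `C[C:3]1(C#N)[CH2:7][CH2:2][CH2:8]1>>C[C:3](C#N)=[CH2:8].[CH2:2]=[CH2:7]`. Two carbon-carbon bonds break and two carbon-carbon single bonds become double bonds: this step and the other members of its class, steps that start from one molecule, taken from two public data sets and computed anew, share this pattern of bonds. In the steps of one class the same bonds change and the same ones share an atom; the members have at most 10 non-hydrogen atoms.

The reactant is a single molecule, a cyclobutane: its four-membered ring is all carbon, with C3 bonded to C7 and C8, and C2 bonded to C7 and C8. All four bonds of C3 go to carbon, and the cyano carbon is attached directly to it. C7, C2 and C8 each carry two hydrogens and no other group. In this step C3-C7 breaks and C2-C8 breaks; these two ring bonds share no atom. At the saddle point C3, C7, C2 and C8 form a ring of four atoms. C3-C8 rises to a double bond, and C7-C2 rises to a double bond. Two molecules come out of the one. Methacrylonitrile has the new double bond C3-C8, which puts the methyl and cyano groups on C3 and leaves C8 as a methylene end. Ethene is the new double bond C7-C2, with a methylene at each end.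

The two barriers told here count from the minimum at the reactant end of the path; in this class one molecule passes through the saddle point; all at B3LYP-D3(BJ)/def2-SVP in the gas phase, the geometries and harmonic frequencies too. No vibration is ever at rest; what all of them keep at absolute zero is the zero-point energy, and its change enters the barrier. For this step the calculation gives 87.5 kcal/mol in electronic energy and 84.0 kcal/mol with zero-point energy: its correction is -3.5 kcal/mol. Four in five of 63 counted steps of the class show a correction from -4.4 kcal/mol to -2.0 kcal/mol, median -3.1 kcal/mol; this step's correction lies inside that range. With only the electronic barrier of a further step in hand: take off 3.1 kcal/mol, keep 1.3 kcal/mol as margin; at least four of five counted steps lay inside. On this step the rule predicts 84.4 kcal/mol, the calculation finds 84.0 kcal/mol, 0.4 kcal/mol away, inside the margin.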